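Two new bonds have to be made in `CO[C:4]([CH:9]=[CH2:1])=[CH2:3].FC(F)[CH:5]=[O:7]>>CO[C:4]1=[CH:9][CH2:1][C@@H:5](C(F)F)[O:7][CH2:3]1`: C1-C5 forms, and C3-O7 forms, and a ring of six atoms closes in the product. A careful reader checks what else the drawing demands. C1-C9 drops to a single bond, C4-C3 drops to a single bond, C5-O7 drops to a single bond, and C9-C4 rises to a double bond. This is the methoxy member, built on the diene `C=CC(=C)OC`. The methyl member is drawn as `C[C:4]([CH:9]=[CH2:1])=[CH2:3].FC(F)[CH:5]=[O:7]>>C[C:4]1=[CH:9][CH2:1][C@H:5](C(F)F)[O:7][CH2:3]1`, and the one change is the group on C4.

Where does that group sit relative to the reacting atoms? C4 gains neither of the two new bonds, but it is joined to C3, which does gain one. The group therefore stands next to a reacting atom and on none. Three things have to be known. How high is each barrier? Does the group touch C3-O7, the bond nearest to it, or C1-C5, at the other end of the diene, or both? And what happens at C3 itself?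

The barriers come before any story about them, and they need a convention: unless the sentence names something else, read every energy as electronic energy at ωB97M-V/def2-TZVP on geometries from B3LYP-D3(BJ)/def2-SVP in the gas phase and every barrier as measured from the separated molecules. Each member's transition state is the exo one; the endo paths are not compared here. Now the one change can be given its size. Going from the methyl member to the methoxy member raises the barrier in electronic energy above the separated molecules at ωB97M-V/def2-TZVP//B3LYP-D3(BJ)/def2-SVP in the gas phase by 2.9 kcal/mol, from 21.3 kcal/mol to 24.2 kcal/mol. That number tells nothing yet about where in the transition state the two members part, and each bond has to be inspected on its own. By bond order is meant the Wiberg bond order in the IAO basis, by charge the IAO charge, at B3LYP-D3(BJ)/def2-SVP.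

The group sits on C4, and C4 is joined to C3. The bond to ask about next is therefore C3-O7, along with the atoms that carry the new bonds. What does the calculation find for them? The two members are about the same in the C3-O7 distance, the charge on C1, the charge on C5 and the charge on O7, all at the transition state.

That leaves C1-C5. C1 lies two bonds away from C4, by way of C9. How long is this bond at each transition state? C1-C5 at the transition state of the methyl member, 2.06 Å, is longer than that bond at the transition state of the methoxy member, 2.01 Å. Where, then, does each transition state stand on the path? The transition state of the methyl member is early, while the transition state of the methoxy member is central.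

Where does each step end? One end point is a reaction energy of -34.4 kcal/mol in electronic energy between the separate, relaxed molecules of the two sides at ωB97M-V/def2-TZVP//B3LYP-D3(BJ)/def2-SVP in the gas phase for the methyl member. The other is a reaction energy of -33.4 kcal/mol in electronic energy between the separate, relaxed molecules of the two sides at ωB97M-V/def2-TZVP//B3LYP-D3(BJ)/def2-SVP in the gas phase for the methoxy member.

One atom is still unexamined: C3, the neighbour of C4 and the end of the new bond to O7. What charge does it carry in each member? The charge on C3 at the transition state of the methyl member, -0.14 e, is more positive than that at the transition state of the methoxy member, -0.20 e. Does the charge on C3 at the transition state go along with the barrier in this pair?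

In this pair the lower barrier in electronic energy above the separated molecules at ωB97M-V/def2-TZVP//B3LYP-D3(BJ)/def2-SVP in the gas phase goes with the less negative charge on C3 at the transition state.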